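`CN(C)C(=O)[N-:1]/[N+:3](C)=[N:2]/C.C[C:4]#[CH:5]>>CN(C)C(=O)[N:1]1[N:3](C)[N:2](C)[C:4](C)=[CH:5]1`

`C/[N:2]=[N+:3](\C)[N-:1]c1ccccc1.C[C:4]#[CH:5]>>C[N:2]1[N:3](C)[N:1](c2ccccc2)[CH:5]=[C:4]1C`

The pair shown is made of two reactions of a single class: from left to right as drawn, a 1,3-dipolar cycloaddition of an azimine to an alkyne each time.

The dimethylcarbamoyl member and the phenyl member share the same alkyne, with a methyl group on C4 and a hydrogen on C5. They also share the same chain of three nitrogens, N1, N3 and N2, with N3 in the middle and a methyl group on each of N3 and N2. Each left-hand side holds two separate molecules: the azimine, drawn with a negative charge on N1, a positive charge on N3 and a double bond N2-N3, and the alkyne, with its triple bond C4-C5. Each right-hand side holds one uncharged molecule, a five-membered ring of N1, N3, N2, C4 and C5. Two new bonds appear on the right: N2-C4 and N1-C5 form. N2-N3 drops to a single bond, and C4-C5 drops to a double bond. The one group that changes is the group on N1: dimethylcarbamoyl in the dimethylcarbamoyl member, phenyl in the phenyl member. On the left-hand side it sits directly on N1, the charged end of the chain. On the right-hand side it sits directly on N1 again, now a ring atom bonded to C5.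

A difference of 1.0 kcal/mol or less is too close to call; above that, the lower reaction energy is the more negative or less positive one; either member's reaction energy is a difference between the separate, relaxed molecules of the two sides: right-hand side less left-hand side; the structures of reactants and products were optimised once, at B3LYP-D3(BJ)/def2-SVP, and their harmonic frequencies come from that level too; the reaction energies compared come from the single level B3LYP-D3(BJ)/def2-SVP, for the gas phase; zero-point correction means adding, for each molecule, the energy that its harmonic vibrations keep at absolute zero.

In electronic energy, -59.0 kcal/mol is computed as the reaction energy of the dimethylcarbamoyl member, -65.6 kcal/mol as that of the phenyl member; the difference comes to 6.6 kcal/mol, and the lower value belongs to the phenyl member.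

For the reaction energy in the zero-point-corrected energy the calculation returns -54.5 kcal/mol for the dimethylcarbamoyl member and -61.2 kcal/mol for the phenyl member: a difference of 6.7 kcal/mol, and the phenyl member lies lower.

The difference, the phenyl member's reaction energy less the dimethylcarbamoyl member's, is itself a reaction energy: that of a formal exchange, the phenyl member's reaction run forwards and the dimethylcarbamoyl member's run backwards.

As the kind of energy changes, the dimethylcarbamoyl member's reaction energy shifts by +4.5 kcal/mol, the phenyl member's by +4.4 kcal/mol; the difference reads -6.6 kcal/mol in electronic energy and -6.7 kcal/mol in the zero-point-corrected energy and so changes by 0.1 kcal/mol.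

In this class, where 570 pairs of 377 reactions are counted, 0.2 kcal/mol is the median size of a difference's change, 4.0 kcal/mol that of a reaction energy's shift; in eight pairs out of ten the change is 0.4 kcal/mol or less; of 447 pairs with a lower member in electronic energy, that member is still the lower in the zero-point-corrected energy in 431, the other one in none, and the call is too close in 16; that count includes this pair.

In the case of one more pair from this class, estimate the difference in the zero-point-corrected energy by the one in electronic energy; eight times out of ten the two lie within 0.4 kcal/mol; the ranking is kept in 431 of 447 ranked pairs; one reaction energy alone shifts by 4.0 kcal/mol in the median, at least double the 0.2 kcal/mol of a difference; the counts compare one setting with the other and give no verdict on the harmonic treatment.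

This pair: a change of 0.1 kcal/mol in the difference, within the 0.4 kcal/mol that covers eight pairs in ten; the ranking is the same both times: the phenyl member lies lower in electronic energy and in the zero-point-corrected energy.

How often such an estimate holds was counted on some computed cases of the class; for further cases it may hold less often.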